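`COC(=O)[N-:7][N+:6](C)=[CH2:5].C[C:2]#[C:3]CO`

Two bonds have to be made, C5-C3 and N7-C2, and none has to be broken outright in `COC(=O)[N-:7][N+:6](C)=[CH2:5].C[C:2]#[C:3]CO>>COC(=O)[N:7]1[N:6](C)[CH2:5][C:3](CO)=[C:2]1C`. As drawn, from left to right, this step is a 1,3-dipolar cycloaddition of an azomethine imine to an alkyne.

The three-atom partner, `[CH2:5]=[N+:6](C)[N-:7]C(=O)OC`, is a chain of C5, N6 and N7. C5 is a methylene end, carrying two hydrogens and joined by a double bond to N6. N6 bears a methyl group and the formal positive charge. N7 is bonded to N6, bears the formal negative charge and carries a methoxycarbonyl group, with the carbonyl carbon bonded directly to N7. The two formal charges sit on neighbouring nitrogens, and the molecule as a whole is neutral.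

The other partner, `C[C:2]#[C:3]CO`, is a short alkyne. Its triple bond joins C2 and C3. C2 bears a methyl group and C3 bears a hydroxymethyl group, so the two alkyne carbons carry different groups and the drawn reaction has to say which end goes where. As drawn, the methylene end C5 bonds to C3, the carbon with the hydroxymethyl group, and the negatively charged nitrogen N7 bonds to C2, the carbon with the methyl group. Two other bonds change in the same step. C5-N6 drops to a single bond. C3-C2, triple in the alkyne, is a double bond in the product.

The new ring in `COC(=O)N1C(C)=C(CO)CN1C` has five members, two nitrogens side by side and three carbons, and the product carries no formal charges.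

Both barriers count from the separated molecules, at B3LYP-D3(BJ)/def2-SVP in the gas phase, with geometries and harmonic frequencies of that level; in this class two molecules meet at the saddle point. Zero-point energy is what a molecule's vibrations keep at absolute zero; a barrier takes in its change from starting point to saddle point. A correction of +1.2 kcal/mol leads from 2.7 kcal/mol in electronic energy to 3.9 kcal/mol with zero-point energy. Four in five of 54 counted reactions of the class show a correction from +0.7 kcal/mol to +1.2 kcal/mol, median +1.0 kcal/mol. What to try on a further reaction of the class: add 1.0 kcal/mol, allow a margin of 0.3 kcal/mol; at least four cases in five stayed inside that. 2.7 kcal/mol plus 1.0 kcal/mol makes 3.7 kcal/mol; computed: 3.9 kcal/mol; the gap, 0.2 kcal/mol, lies inside the margin.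

How often such an estimate holds was counted on some computed cases of the class; for further cases it may hold less often.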